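What exactly is "the barrier" of a reaction step, when one saddle point seems to come with several numbers?

Begin with the ring of six atoms in which the bonds change, and read it off the reaction as drawn: `C=C/C=C/[c:5]1o[cH:3][cH:8][cH:2]1.CO/[CH:6]=[CH:9]/C#N>>C=C/C=C/[C@:5]12O[C@H:3]([CH:8]=[CH:2]1)[C@H:9](C#N)[C@H:6]2OC`. Two molecules stand on the left. The one with the five-membered ring brings C5, C2, C8 and C3; an oxygen bridges C5 and C3, and C5 carries the open chain with its two double bonds. The other molecule brings C6, which bears the methoxy group, and C9, which bears the cyano group. The step drawn here, read from left to right, is a Diels-Alder reaction. C5-C6 is a new bond, and C3-C9 is a new bond. C2-C8 rises to a double bond. C5-C2 and C8-C3 each drop to a single bond, and C6-C9 drops to a single bond as well. The transition state is endo, with the cyano group as the reference.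

One saddle point links these two ends of the step. How high does it stand? Above what is it counted, in which kind of energy, and by which method? How far does the figure move when the method changes? Where does the step end up?

Name the choices before any figure. The setting, unless another is named: electronic energy, ωB97M-V/def2-TZVP//B3LYP-D3(BJ)/def2-SVP, the gas phase, with a barrier measured from the separated molecules. This saddle point carries a 28.8 kcal/mol barrier at ωB97M-V/def2-TZVP//B3LYP-D3(BJ)/def2-SVP in the gas phase, in electronic energy, above the separated molecules.

Now keep every geometry exactly where it is, and change only the method that assigns an energy to those fixed structures. With the saddle point and the minima on both sides kept as optimised at B3LYP-D3(BJ)/def2-SVP, the barrier in electronic energy above the separated molecules in the gas phase comes to 27.0 kcal/mol at B3LYP-D3(BJ)/def2-SVP, 37.0 kcal/mol at B3LYP/6-31G(d), 26.1 kcal/mol at B3LYP-D3(BJ)/6-31G(d), 31.6 kcal/mol at ωB97X-D/def2-TZVP and 28.8 kcal/mol at ωB97M-V/def2-TZVP. Each of these figures belongs to one and the same saddle point. Now hold them, one at a time, against the level at which the geometries were optimised. First, in electronic energy in the gas phase, the change from B3LYP-D3(BJ)/def2-SVP to B3LYP/6-31G(d)//B3LYP-D3(BJ)/def2-SVP raises the barrier, counted from the separated molecules, by 10.0 kcal/mol. Next, in electronic energy in the gas phase, the change from B3LYP-D3(BJ)/def2-SVP to B3LYP-D3(BJ)/6-31G(d)//B3LYP-D3(BJ)/def2-SVP moves the barrier, counted from the separated molecules, by 0.9 kcal/mol: the two values count as about the same. Third, in electronic energy in the gas phase, the change from B3LYP-D3(BJ)/def2-SVP to ωB97X-D/def2-TZVP//B3LYP-D3(BJ)/def2-SVP raises the barrier, counted from the separated molecules, by 4.6 kcal/mol.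

That leaves your reader's last question: where does the step lead? The step ends with a 14.7 kcal/mol reaction energy at B3LYP-D3(BJ)/def2-SVP in the gas phase, in electronic energy, between the minima at the two ends of the path. The same path has a 4.5 kcal/mol reaction energy at ωB97M-V/def2-TZVP//B3LYP-D3(BJ)/def2-SVP in the gas phase, in electronic energy, between the minima at the two ends of the path.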